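`O=[S@@:7]1[CH2:4][CH:2]=[CH:5][C@H:8](C2CCC2)[O:9]1`

C4-S7 and C8-O9 are the two bonds in question in `O=[S@@:7]1[CH2:4][CH:2]=[CH:5][C@H:8](C2CCC2)[O:9]1>>O=[S:7]=[O:9].C1CC(/[CH:8]=[CH:5]\[CH:2]=[CH2:4])C1`. The step drawn here, read from left to right, is a retro-hetero-Diels-Alder loss of sulfur dioxide from a sultine to a diene. The reactant, `O=[S@@:7]1[CH2:4][CH:2]=[CH:5][C@H:8](C2CCC2)[O:9]1`, is a six-membered ring running S7, C4, C2, C5, C8, O9 and back to S7. S7 is a stereocentre as drawn: it carries an exocyclic oxygen by a double bond, and single bonds join it to the methylene carbon C4 and to the ring oxygen O9. C2 and C5 share the one carbon-carbon double bond of the ring. C8, also a stereocentre, bears one hydrogen and a cyclobutyl group and is bonded to O9. The product side has two separate molecules. One is sulfur dioxide, `O=[S:7]=[O:9]`, in which S7 holds O9 and the exocyclic oxygen. The other is the diene `C1CC(/[CH:8]=[CH:5]\[CH:2]=[CH2:4])C1`, an open chain C4, C2, C5, C8 with a methylene terminus at C4 and the cyclobutyl group at C8. Both C4-S7 and C8-O9 are gone on this side. C4-C2 rises to a double bond, and so does C5-C8, while C2-C5 drops to a single bond. O9-S7 rises to a double bond. The double bond between C5 and C8 is drawn cis, with the cyclobutyl group and C2 on the same side. The geometries come from B3LYP-D3(BJ)/def2-SVP and stay the same at both levels; the energies are electronic, in the gas phase; a reaction energy is the difference between the separate, relaxed molecules of the two sides. This step's reaction energy reads 8.5 kcal/mol at B3LYP/def2-SVP and 16.5 kcal/mol at B3LYP-D3(BJ)/def2-SVP: a shift of +8.0 kcal/mol. For this class (326 counted steps), shifts run from +6.0 kcal/mol to +8.9 kcal/mol in eight cases of ten, with a median of +7.7 kcal/mol; among those counted, this step lies inside that span. As to a further step of the class, add 7.7 kcal/mol to the value at B3LYP/def2-SVP, and the result estimates its reaction energy at B3LYP-D3(BJ)/def2-SVP, give or take 1.7 kcal/mol (how far the span above reaches from its median); the margin tells how well the one level can stand in for the other in this class, not how accurate either is. This step by the rule: 8.5 kcal/mol plus 7.7 kcal/mol comes to 16.2 kcal/mol, against 16.5 kcal/mol at B3LYP-D3(BJ)/def2-SVP, 0.3 kcal/mol away, inside the margin. The def2-SVP basis is too small for the bonds of oxidised sulfur. B3LYP-D3(BJ)/def2-SVP puts this step's reaction energy too high: on the same geometries ωB97M-V/def2-TZVP gives +10.9 kcal/mol.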